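`C[C:4](=[O:3])[NH:6][C:8](C)(C)C`

A: Start with the ring in which the bonds change: at the saddle point the reacting atoms O3, C4, N6 and C8 close a ring of four. The reactant is `C[C:4](=[O:3])[NH:6][C:8](C)(C)C`, the product `[H]/[N:6]=[C:4](\C)[O:3][C:8](C)(C)C`.

B: Read the step off the structures for me.

A: In the reactant the tert-butyl carbon C8 is bonded to N6. In the product it is bonded to O3. The C8-N6 bond breaks and the C8-O3 bond forms. C4 stays bonded to both heteroatoms throughout. As drawn, C4-O3 drops to a single bond and N6-C4 rises to a double bond. N6 keeps its hydrogen.

B: So the tert-butyl group travels from nitrogen to oxygen across C4, within one molecule. Where were the structures optimised?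

A: The saddle point and the minima on both sides were optimised at B3LYP-D3(BJ)/def2-SVP; every other level is a single point on those structures.

B: Then my questions are these. How high is the barrier for such a shift? By how much does the number differ when the level is changed? What does the dispersion term contribute?

A: The convention comes before any energy: what follows is electronic energy at B3LYP-D3(BJ)/def2-SVP in the gas phase wherever nothing else is named, with each barrier counted from the minimum at the reactant end of the path.

B: Begin with the shifts, and start with the dispersion term.

A: For that term, at B3LYP-D3(BJ)/def2-SVP, in electronic energy, the D3(BJ) dispersion term moves the barrier, counted from the minimum at the reactant end of the path, by 0.1 kcal/mol, which counts as about the same.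

B: And the other level, with its own basis set?

A: There, set against B3LYP-D3(BJ)/def2-SVP, M06-2X/def2-TZVP//B3LYP-D3(BJ)/def2-SVP raises the barrier, counted from the minimum at the reactant end of the path, by 5.1 kcal/mol, both in electronic energy in the gas phase.

B: Now the barriers themselves, in that order of levels.

A: For the migration of C8, keeping the structures of the saddle point and of the minima on both sides as B3LYP-D3(BJ)/def2-SVP gave them, the barrier in electronic energy above the minimum at the reactant end of the path in the gas phase is 69.6 kcal/mol at B3LYP-D3(BJ)/def2-SVP, 69.7 kcal/mol at B3LYP/def2-SVP and 74.8 kcal/mol at M06-2X/def2-TZVP.

B: And the energy between the two ends of the path, at the level of the geometry?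

A: Between `CC(=O)NC(C)(C)C` and `[H]/N=C(\C)OC(C)(C)C` the calculation finds a reaction energy in electronic energy between the minima at the two ends of the path at B3LYP-D3(BJ)/def2-SVP in the gas phase that comes to 17.4 kcal/mol.

B: With the dispersion term left out?

A: That single point yields a reaction energy in electronic energy between the minima at the two ends of the path at B3LYP/def2-SVP//B3LYP-D3(BJ)/def2-SVP in the gas phase that comes to 16.9 kcal/mol.

B: And the third level?

A: It comes with a reaction energy in electronic energy between the minima at the two ends of the path at M06-2X/def2-TZVP//B3LYP-D3(BJ)/def2-SVP in the gas phase that comes to 15.1 kcal/mol.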